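`O=[C:2]=[CH2:3].N#C[C:5]#[CH:4]>>N#C[C:5]1=[CH:4][CH2:3][C:2]1=O`

`O=[C:2]=[CH2:3].COC[C:5]#[CH:4]>>COC[C:5]1=[CH:4][CH2:3][C:2]1=O`

The pair shown is made of two reactions of a single class: from left to right as drawn, a [2+2] cycloaddition of a ketene with an alkyne to a cyclobutenone each time.

The cyano member carries a cyano group on C5 where the methoxymethyl member carries a methoxymethyl group; that is the single change between the two structures. On the left-hand side of each reaction stand two molecules: the ketene, with its carbonyl carbon C2 and its methylene carbon C3, and a terminal alkyne, with its triple bond between C4, which bears hydrogen, and C5. On the right-hand side stands one molecule, a cyclobutenone whose four-membered ring runs C2, C3, C4, C5. The right-hand side has two bonds that the left-hand side lacks: C3-C4 and C2-C5. C3-C2, a double bond on the left-hand side, drops to a single bond, and C5-C4, a triple bond there, is a double bond on the right-hand side. On both sides the changed group is bonded directly to C5, an atom whose bonds change: an alkyne carbon on the left-hand side, a ring carbon on the right-hand side.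

Lower means more negative or less positive, and a lower member is named only where the two differ by more than 1.0 kcal/mol; right-hand side less left-hand side, taken between the separate, relaxed molecules of the two sides: that is either member's reaction energy; structures are not part of the comparison: reactants and products are those of B3LYP-D3(BJ)/def2-SVP, and so are the harmonic frequencies; the reaction energies compared come from the single level B3LYP-D3(BJ)/def2-SVP, for the gas phase; in the free energies the temperature is 298.15 K and each molecule is an ideal gas at 1 atm; two molecules end as one in both reactions: translation and rotation are given up for vibration, a loss of entropy that the free energy counts and the electronic energy does not.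

The reaction energies in electronic energy are -40.2 kcal/mol (the cyano member) and -42.4 kcal/mol (the methoxymethyl member); the two differ by 2.2 kcal/mol, with the methoxymethyl member the lower.

The cyano member's reaction energy in free energy amounts to -25.1 kcal/mol, the methoxymethyl member's to -26.1 kcal/mol, 1.0 kcal/mol from each other: no lower member is named.

On paper, the methoxymethyl member's reaction forwards and the cyano member's backwards add up to an exchange, whose energy is the methoxymethyl member's reaction energy less the cyano member's.

The cyano member's reaction energy shifts by +15.1 kcal/mol between electronic energy and free energy; the methoxymethyl member's shifts by +16.3 kcal/mol: the difference goes from -2.2 kcal/mol to -1.0 kcal/mol, a change of 1.2 kcal/mol.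

For 63 pairs from 55 reactions of the class, a reaction energy shifts by 15.6 kcal/mol in the median, a difference by 0.6 kcal/mol (sizes only); eight in ten differences change by 1.5 kcal/mol at most; 57 pairs can be ranked in electronic energy, and in free energy the ranking is unchanged in 54, reversed in none and lost, as too close, in 3; this pair was itself counted.

On a further pair from this class, carry the difference in electronic energy over unchanged; eight times out of ten the difference in free energy lies within 1.5 kcal/mol of that; the ranking is kept in 54 of 57 ranked pairs; the 0.6 kcal/mol of a difference compares with 15.6 kcal/mol for a reaction energy on its own: at least double; the 1.5 kcal/mol reflects how the differences scatter, not how accurate the harmonic treatment is.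

This pair's own difference changes by 1.2 kcal/mol between the two settings, within the rule's 1.5 kcal/mol; and a ranking is possible in electronic energy (the methoxymethyl member lower) but not in free energy.

How often such an estimate holds was counted on some computed cases of the class; for further cases it may hold less often.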